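Two paths leave one four-membered ring, and a careful reader wants to see what they share before trusting any number. The ring stands as `CO[C@H:5]1[CH:7]=[C:3](Oc2ccccc2)[C:8]1=O` on the E-alkene path and as `CO[C@@H:5]1[CH:7]=[C:3](Oc2ccccc2)[C:8]1=O` on the Z-alkene path: the same atoms, with the configuration at C5 drawn each way. These are mirror images, and either enantiomer can take either path. C8 carries the carbonyl oxygen and C3 the phenoxy group. C5 carries the methoxy group and a hydrogen, and C7 a hydrogen. C3 and C7 share the double bond of the ring.

What has to be known first is what happens to the bonds, and the list is the same on both paths. C8-C5 breaks. C7-C5 rises to a double bond. C3-C7 drops to a single bond. C8-C3 rises to a double bond, and C8 ends up double-bonded to both C3 and its oxygen. Written out whole, the E-alkene path is `CO[C@H:5]1[CH:7]=[C:3](Oc2ccccc2)[C:8]1=O>>CO/[CH:5]=[CH:7]/[C:3](Oc1ccccc1)=[C:8]=O`, and the Z-alkene path is `CO[C@@H:5]1[CH:7]=[C:3](Oc2ccccc2)[C:8]1=O>>CO/[CH:5]=[CH:7]\[C:3](Oc1ccccc1)=[C:8]=O`. Each is one step, and the ring is open in both products, with the phenoxy and methoxy groups still in place.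

Where, then, do the paths differ? At the new double bond between C5 and C7. The methoxy group on C5 and the carbon C3 on C7 stand on opposite sides of it in `CO/C=C/C(=C=O)Oc1ccccc1`, the E-alkene, and on the same side in `CO/C=C\C(=C=O)Oc1ccccc1`, the Z-alkene. None of this says anything about energy yet. Three questions stay open. Does the geometry of the alkene separate the products? How high is each barrier? And what differs between two transition states in which the same bonds change?

The terms need fixing before any answer. What follows is electronic energy at ωB97M-V/def2-TZVP on geometries from B3LYP-D3(BJ)/def2-SVP in the gas phase wherever nothing else is named, with each barrier counted from the reactant at its lowest located minimum. Likewise, the bond orders are of Wiberg's kind, in the IAO basis and the charges are IAO charges, at B3LYP-D3(BJ)/def2-SVP.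

Begin with the products, the part of each path that the drawn structures describe in full. For the two sides taken as separate molecules, the reaction energy in electronic energy between the separate, relaxed molecules of the two sides at ωB97M-V/def2-TZVP//B3LYP-D3(BJ)/def2-SVP in the gas phase on the Z-alkene path, 6.1 kcal/mol, and that on the E-alkene path, 6.2 kcal/mol, are about the same.

Next comes the position of each saddle point along its path. In the calculation, the transition state is late in both paths. That places the two saddle points and leaves their heights open.

How high is each one, then? According to the computed energies, going from the Z-alkene path to the E-alkene path lowers the barrier in electronic energy above the reactant at its lowest located minimum at ωB97M-V/def2-TZVP//B3LYP-D3(BJ)/def2-SVP in the gas phase by 12.8 kcal/mol, from 40.7 kcal/mol to 27.9 kcal/mol. Set side by side, the E-alkene path is favoured over the Z-alkene path, of the paths computed. A sceptic asks next what the method used for the geometries gives for the same two saddle points. There, the barrier in electronic energy above the reactant at its lowest located minimum at B3LYP-D3(BJ)/def2-SVP in the gas phase on the Z-alkene path, 36.6 kcal/mol, is higher than that on the E-alkene path, 23.0 kcal/mol.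

That leaves the transition states themselves. The bond that breaks joins C5 and C8. These are the two atoms to ask about. What charge does C5 carry at each saddle point? The charge on C5 at the Z-alkene transition state, -0.01 e, is more negative than that at the E-alkene transition state, 0.03 e. And what of C8, the carbonyl carbon? The charge on C8 at the E-alkene transition state, 0.28 e, is more negative than that at the Z-alkene transition state, 0.37 e.

Does the charge on C8 at the transition state go along with the barrier in this pair?

In this pair the lower barrier in electronic energy above the reactant at its lowest located minimum at ωB97M-V/def2-TZVP//B3LYP-D3(BJ)/def2-SVP in the gas phase goes with the less positive charge on C8 at the transition state.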